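The forecaster's first thought came from one drawing: `COC(=O)[C:7](C(=O)OC)=[N+:6]=[N-:3].COC(=O)C[C:8]#[CH:9]>>COC(=O)C[C:8]1=[CH:9][N:3]=[N:6][C:7]1(C(=O)OC)C(=O)OC`. The forecaster pictured the diazo unit as a three-atom dipole with the alkyne as its two-atom partner. The step drawn here, read from left to right, is a 1,3-dipolar cycloaddition of a diazo compound to an alkyne. Partner A is `COC(=O)[C:7](=[N+:6]=[N-:3])C(=O)OC`, which bears N3, N6 and C7, and partner B is `[CH:9]#[C:8]CC(=O)OC`, which bears C8 and C9.

Let us walk through the drawing on the board before we touch any number. C7 carries two ester groups and is bonded to N6, and N6 is bonded to the terminal N3. C8 carries a methylene arm that ends in an ester group, and C9 is the terminal alkyne carbon with its hydrogen. On the right of the arrow, C7-C8 and N3-C9 are new bonds, and they close a five-membered ring of C7, N6, N3, C9 and C8. C7-N6 is drawn double on the left and single on the right. C8-C9 is drawn triple on the left and double on the right.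

The forecaster reasoned that the two ester groups would withdraw electron density from C7 and make that end a poor nucleophile. It reasoned that they would also stabilise the starting material. The forecaster concluded that the barrier should stand above that of a plain diazoalkane. The forecaster expected the carbon-carbon bond to have the better orbital overlap and the more polarizable partner. It expected C7-C8 to be the shorter of the two contacts and N3-C9 to trail it. The forecaster reasoned that the reduced reactivity of the dipole should push the saddle point on to substantial bond formation and loss of triple-bond character. It concluded that the transition state should be central.

We turn to the calculation. Along the path the bonds change in one stage, and the saddle point carries a single imaginary frequency of 471i cm-1. Energies are given in electronic energy at ωB97M-V/def2-TZVP//B3LYP-D3(BJ)/def2-SVP in the gas phase and a barrier is counted from the complex of the two partners, unless something else is named.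

How high is the climb? We take two barriers, one at a time. The calculation opens the energy side with a 12.6 kcal/mol barrier at B3LYP-D3(BJ)/def2-SVP in the gas phase, in electronic energy, above the separated molecules. The barrier we care about here is a 31.8 kcal/mol barrier at ωB97M-V/def2-TZVP//B3LYP-D3(BJ)/def2-SVP in the gas phase, in electronic energy, above the complex of the two partners. The blind forecast of 24.0 kcal/mol for the barrier in electronic energy above the complex of the two partners at ωB97M-V/def2-TZVP//B3LYP-D3(BJ)/def2-SVP in the gas phase came out 7.8 kcal/mol too low. Over the whole path, the ring closure comes with a reaction energy of -33.9 kcal/mol at ωB97M-V/def2-TZVP//B3LYP-D3(BJ)/def2-SVP in the gas phase, in electronic energy, between the minima at the two ends of the path.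

What does it cost to bend the two partners into their saddle-point shapes? The electronic distortion energy of partner B at B3LYP-D3(BJ)/def2-SVP in the gas phase, 13.3 kcal/mol, is smaller than that of partner A, 27.0 kcal/mol. Against this stands an electronic interaction energy of -27.6 kcal/mol between the two distorted partners at the transition state at B3LYP-D3(BJ)/def2-SVP in the gas phase.

And the frontier orbitals? Partner A has the HOMO of partner A at -7.2 eV at B3LYP-D3(BJ)/def2-SVP and the LUMO of partner A at -2.3 eV at B3LYP-D3(BJ)/def2-SVP. Partner B has the HOMO of partner B at -7.3 eV at B3LYP-D3(BJ)/def2-SVP and the LUMO of partner B at 0.0 eV at B3LYP-D3(BJ)/def2-SVP. The gap from the HOMO of partner B to the LUMO of partner A at B3LYP-D3(BJ)/def2-SVP, 5.0 eV, is smaller than the gap from the HOMO of partner A to the LUMO of partner B at B3LYP-D3(BJ)/def2-SVP, 7.2 eV.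

Now the geometry, one forming bond at a time. The optimised structure has C7-C8 at 2.29 Å at the transition state, on the way to C7-C8 at 1.51 Å at the product end of the path. The blind forecast of 2.22 Å for C7-C8 at the transition state came out 0.07 Å too short, which counts as a hit. On the nitrogen side we find N3-C9 at 2.07 Å, heading for N3-C9 at 1.42 Å at the product end of the path. The blind forecast of 2.50 Å for N3-C9 at the transition state came out 0.43 Å too long.

How far have the bonds come at that point? By bond order is meant the Wiberg bond order in the IAO basis, by charge the IAO charge, at B3LYP-D3(BJ)/def2-SVP. The bond order of C7-C8 at the transition state, 0.28, is smaller than that of N3-C9, 0.38. Among the bonds that give way we read a bond order of 1.18 for C7-N6 at the transition state, a bond order of 2.46 for C8-C9 and a bond order of 2.29 for N6-N3. C7-C8 has covered 29% of the way to its product bond order, and N3-C9 has covered 35% of the way to its product bond order. The two forming bonds come with a synchronicity of 0.91 at the transition state. The two forming bonds have made 32% of their change in bond order on average at the transition state. The blind forecast that the transition state would be central does not hold: the transition state is early.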